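`CC(C)(C)[C:4]1=[CH:8][C@@H:11]2[O:3][C:10](=O)[C@@:1]1(C(F)(F)F)[CH:2]=[CH:9]2`

Start at C1. This bridgehead carbon holds no hydrogen: it carries the trifluoromethyl group and is bonded to the carbonyl carbon C10, and its neighbour C4 carries the tert-butyl group. The other bridgehead, C11, carries one hydrogen and the ring oxygen O3, which links it to C10. Two further bridges join C1 and C11, one through C4 and C8, the other through C2 and C9, and each of them holds a double bond.

The step as drawn is `CC(C)(C)[C:4]1=[CH:8][C@@H:11]2[O:3][C:10](=O)[C@@:1]1(C(F)(F)F)[CH:2]=[CH:9]2>>O=[C:10]=[O:3].CC(C)(C)[c:4]1[c:1](C(F)(F)F)[cH:2][cH:9][cH:11][cH:8]1`.

As drawn, from left to right, this step is a retro-Diels-Alder loss of carbon dioxide from the bicyclic adduct of a 2-pyrone and an alkyne.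

Which bonds must go? Two bonds break, C1-C10 and C11-O3. The carbonyl carbon C10 keeps O3 as well as its own oxygen, and O3-C10 rises to a double bond. The carbon skeleton left behind is a benzene ring with the tert-butyl and trifluoromethyl groups on neighbouring carbons.

How high is the saddle point between these two ends? Barriers are counted from the reactant at its lowest located minimum; unless something else is named they are given in electronic energy, in the gas phase, at ωB97M-V/def2-TZVP//B3LYP-D3(BJ)/def2-SVP. The calculation gives a barrier in electronic energy above the reactant at its lowest located minimum at ωB97M-V/def2-TZVP//B3LYP-D3(BJ)/def2-SVP in the gas phase that comes to 19.2 kcal/mol.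

From where can that height be counted? One molecule enters the step, and its lowest minimum is one starting point. The minimum at the reactant end of the path is a starting point of its own. For that end of the path the calculation finds a barrier in electronic energy above the minimum at the reactant end of the path at ωB97M-V/def2-TZVP//B3LYP-D3(BJ)/def2-SVP in the gas phase that comes to 19.2 kcal/mol.

What becomes of the height when the energies are recomputed on the same geometries? The barrier in electronic energy above the reactant at its lowest located minimum in the gas phase, always with the saddle point and the minima on both sides as optimised at B3LYP-D3(BJ)/def2-SVP, comes to 14.2 kcal/mol at B3LYP-D3(BJ)/def2-SVP, 14.2 kcal/mol at B3LYP/6-31G(d), 16.9 kcal/mol at PBE0-D3(BJ)/def2-TZVP and 19.2 kcal/mol at ωB97M-V/def2-TZVP. With the optimised structures' own energies as the reference, going from B3LYP-D3(BJ)/def2-SVP to B3LYP/6-31G(d)//B3LYP-D3(BJ)/def2-SVP, in electronic energy in the gas phase, moves the barrier, counted from the reactant at its lowest located minimum, by 0.0 kcal/mol, which counts as about the same. On that reference, going from B3LYP-D3(BJ)/def2-SVP to PBE0-D3(BJ)/def2-TZVP//B3LYP-D3(BJ)/def2-SVP, in electronic energy in the gas phase, raises the barrier, counted from the reactant at its lowest located minimum, by 2.7 kcal/mol.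

What does a continuum around the molecule do to the height? Three continuum treatments are at hand. Going from the gas phase to a conductor-like polarizable continuum model of toluene at B3LYP-D3(BJ)/def2-SVP, in electronic energy, moves the barrier, counted from the reactant at its lowest located minimum, by 0.5 kcal/mol, which counts as about the same. Keeping that solvent and changing the model, going from the gas phase to the SMD (solvation model based on density) continuum model of toluene at B3LYP-D3(BJ)/def2-SVP, in electronic energy, moves the barrier, counted from the reactant at its lowest located minimum, by 0.4 kcal/mol, which counts as about the same. With that model and a change of solvent, going from the gas phase to the SMD (solvation model based on density) continuum model of acetonitrile at B3LYP-D3(BJ)/def2-SVP, in electronic energy, moves the barrier, counted from the reactant at its lowest located minimum, by 0.8 kcal/mol, which counts as about the same.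

Where does the step lead, once carbon dioxide has left the benzene ring behind? The step shows a -51.7 kcal/mol reaction energy in electronic energy between the minima at the two ends of the path at B3LYP-D3(BJ)/def2-SVP in the gas phase. The step has a -46.0 kcal/mol reaction energy in electronic energy between the minima at the two ends of the path at ωB97M-V/def2-TZVP//B3LYP-D3(BJ)/def2-SVP in the gas phase.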